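Bonds to make and break in `C[C@]1(C(=O)OC)N([C:7]([O:2][C:6]([CH3:9])(C)C)=[O:3])[C@@H](c2ccccc2Cl)[C@H](C#N)C1>>[C@H]1(C[C@](C)(N([C:7]([OH:3])=[O:2])[C@H]1c1ccccc1Cl)C(=O)OC)C#N.[CH2:9]=[C:6](C)C`: O3-H9 forms, O2-C6 breaks, C9-H9 breaks. In kind, the step is a loss of isobutene from a tert-butyl carbamate.

Reading the drawing: C7 is the carbonyl carbon of the carbamate, bonded to O3, to O2 and to the ring nitrogen. O2 links C7 to C6, the quaternary carbon of the tert-butyl group. C6 carries two methyl groups besides C9, and C9 is a third methyl carbon, the one that bears H9. The ring in the drawing has five members and carries a methyl ester group, a cyano group, a chlorophenyl group and a methyl group; none of these stands on a labelled atom.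

In the product drawing, C7-O3 becomes single, C7-O2 becomes a double bond, and C6-C9 becomes a double bond. H9 changes partner from C9 to O3, and O2-C6 breaks in the same step.

Open questions: how long is O2-C6 at the saddle point, and where does H9 stand between C9 and O3? In the reactant, the computation shows an O2-C6 separation of 1.46 Å at the path's reactant end and C9-H9 measuring 1.09 Å at the reactant end. The saddle point shows lengths of 1.39 Å for O3-H9 and 2.16 Å for O2-C6 and 1.26 Å for C9-H9. On the product side, the new hydroxyl group has O3-H9 measuring 0.98 Å at the product end.

Next, how much of each bond is there at the transition state? Here Wiberg bond orders were taken from GFN2-xTB. The three bonds on the drawn list of forming and breaking come out as O3-H9 with a bond order of 0.29 at the saddle point, O2-C6 with a bond order of 0.22 and C9-H9 with a bond order of 0.54. What about the bonds around C7 and the C6-C9 bond? Those three appear as C7-O3 with a bond order of 1.34, C7-O2 with a bond order of 1.40 and C6-C9 with a bond order of 1.36.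

Now the energy: how high is the barrier, and how do the products stand against the reactant? Structures and energies stem from a neural network potential, OrbMol v2. The potential was built to copy ωB97M-V with def2-TZVPD. The electronic energies were corrected by a small network trained on related steps at the potential's target DFT level. For the energies, barriers start from the starting minimum, in gas-phase electronic energy. The step costs a 40.8 kcal/mol barrier. For the products, the calculation shows an energy change of 10.4 kcal/mol from the first minimum to the last, with the products together as one complex. The path started from a single initial conformer. Electronic energies contain no zero-point energy, while a hydrogen moves in this step.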